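`CC[C@@H](C)[c:3]1[n:6][s:5][c:8](=O)[o:7]1>>CC[C@@H](C)[C:3]#[N+:6][S-:5].O=[C:8]=[O:7]`

`COC(OC)[C@H](C)[c:3]1[n:6][s:5][c:8](=O)[o:7]1>>COC(OC)[C@H](C)[C:3]#[N+:6][S-:5].O=[C:8]=[O:7]`

Read from left to right, both reactions drawn here are of one class: each is a loss of carbon dioxide from a 1,3,4-oxathiazol-2-one to a nitrile sulfide.

Single change: the ethyl member carries an ethyl group where the dimethoxymethyl member carries a dimethoxymethyl group, and the rest of the skeleton is drawn alike. Each reactant is a neutral five-membered ring, with the ring atoms running C3, N6, S5, C8, O7 and back to C3. C8 bears a carbonyl oxygen outside the ring. C3 bears the side chain, through a stereogenic carbon that also holds a methyl group and a hydrogen. The changed group stands on that stereogenic carbon. It sits on no atom that loses a bond, but on an atom next to one: the stereogenic carbon is the neighbour of C3, and the group is one bond further off. In both members two ring bonds break, C3-O7 and S5-C8, and no bond forms. On the product side C3-N6 is drawn as a triple bond and C8-O7 as a double bond. Two molecules come out. One is the nitrile sulfide, a chain of C3, N6 and S5 with a positive formal charge on N6 and a negative one on S5, still holding the side chain. The other is carbon dioxide, made of C8, O7 and the carbonyl oxygen.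

The barriers are told at B3LYP-D3(BJ)/def2-SVP, in the gas phase, all of them; which barrier is the lower is said only for gaps over 1.0 kcal/mol; one set of geometries, from B3LYP-D3(BJ)/def2-SVP, serves both kinds of energy, and the harmonic frequencies come from there too; for either member a barrier is the height above the reactant at its lowest located minimum; zero-point-corrected means that the zero-point energy of the harmonic vibrations is added to the electronic energy.

The ethyl member's barrier stands at 32.8 kcal/mol and the dimethoxymethyl member's at 31.0 kcal/mol in electronic energy: the two lie 1.8 kcal/mol apart, and the dimethoxymethyl member has the lower barrier.

In the zero-point-corrected energy the barrier is 30.7 kcal/mol for the ethyl member and 29.0 kcal/mol for the dimethoxymethyl member; the gap is 1.7 kcal/mol, and the lower barrier is the dimethoxymethyl member's.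

The change from electronic energy to the zero-point-corrected energy moves the ethyl member's barrier by -2.1 kcal/mol and the dimethoxymethyl member's by -2.0 kcal/mol; the gap, the dimethoxymethyl member's barrier less the ethyl member's, goes from -1.8 kcal/mol to -1.7 kcal/mol: a move of 0.1 kcal/mol.

With 189 pairs of 157 reactions of this class counted, a barrier's move has a median size of 2.1 kcal/mol, a gap's move one of 0.1 kcal/mol, and eight of ten gaps move by no more than 0.1 kcal/mol; counted over the 73 pairs whose gap is called in electronic energy: the same order in the zero-point-corrected energy in 69, the other order in none, too close to call in 4; this pair is among those counted.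

Should a further pair of this class come up, the estimate of the gap in the zero-point-corrected energy is the gap in electronic energy, to within 0.1 kcal/mol in eight cases of ten; the barriers themselves move at least twice as far: 2.1 kcal/mol in the median against 0.1 kcal/mol; the 0.1 kcal/mol comes from the spread of the gaps' moves and holds nothing of the error of the harmonic treatment.

Worked on this pair: a move of 0.1 kcal/mol, within the 0.1 kcal/mol that eight of ten keep; the pair's order holds: the dimethoxymethyl member has the lower barrier in electronic energy and in the zero-point-corrected energy.

How often such an estimate holds was counted on some computed cases of the class; for further cases it may hold less often.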